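In the step `C[N+:7](C)([CH2-:4])[CH2:2][CH3:8]>>C[N:7](C)[CH3:4].[CH2:2]=[CH2:8]`, how do the bonds H8-C4, H8-C8 and C2-N7 change, and what stands on each side?

The step drawn here, read from left to right, is an alpha',beta elimination of a free ammonium ylide over five centres, the ylide carbon taking the beta hydrogen, giving an alkene and a tertiary amine.

H8-C4 is the new bond on the product side, while H8-C8 and C2-N7 are gone from it. The reactant side is one molecule, `[CH2-][N+](C)(C)CC`, with the labels `C[N+:7](C)([CH2-:4])[CH2:2][CH3:8]`. N7 bears the formal positive charge. C4 is a methylene carbon with two hydrogens and the formal negative charge. C2 is the methylene carbon of the ethyl group on N7. C8 is the methyl end of that ethyl group and carries H8 among its three hydrogens. The product side is two molecules. One is the tertiary amine `CN(C)C`, with the labels `C[N:7](C)[CH3:4]`, in which C4 is a methyl carbon holding the former H8. The other is the alkene `[CH2:2]=[CH2:8]`, whose two carbons are C2 and C8. Both products are neutral. C8-C2 rises to a double bond.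

A single level serves throughout, B3LYP-D3(BJ)/def2-SVP in the gas phase, for geometries and harmonic frequencies too; a reaction energy here is the product side's energy less the reactant side's, taken between the separate, relaxed molecules of the two sides; throughout this class one molecule becomes two; 298.15 K, every species an ideal gas at 1 atm. The electronic reaction energy of this step, -37.7 kcal/mol, becomes -51.4 kcal/mol in free energy: the correction amounts to -13.7 kcal/mol. One molecule ends as two, so vibration has turned into free motion: the entropy term alone comes to -11.4 kcal/mol; the remaining -2.3 kcal/mol of the correction comes from zero-point energy and thermal enthalpy. Over 8,144 computed steps of every class in which one molecule becomes two (up to 24 non-hydrogen atoms), the middle one of the corrections is -15.1 kcal/mol; four in five stay between -17.1 kcal/mol and -13.3 kcal/mol; a step of an unknown class can go by this: take 15.1 kcal/mol off its electronic reaction energy, give or take 2.0 kcal/mol. The margin is too narrow for some kinds of splitting, though, which take off about 18 kcal/mol. The 34 steps counted for this class have their median correction at -14.8 kcal/mol, and four in five of the corrections lie between -15.4 kcal/mol and -14.6 kcal/mol; the step told here stands over that range. The class's rule gives a further step's reaction energy in free energy as its electronic reaction energy less 14.8 kcal/mol, give or take 0.6 kcal/mol, as far as that range reaches from the median; the margins told here describe the correction's spread, not the reaction energy's accuracy. On this step the coarser rule gives -52.8 kcal/mol against -51.4 kcal/mol computed: 1.4 kcal/mol apart, inside the coarser rule's margin of 2.0 kcal/mol. By the class's rule the estimate is -37.7 kcal/mol less 14.8 kcal/mol, or -52.5 kcal/mol: a gap of 1.1 kcal/mol to the computed -51.4 kcal/mol, outside that rule's margin of 0.6 kcal/mol; here the class's rule comes nearer.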